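In `FC(F)(F)[C:7]([CH2:1][CH2:5][CH:8]=[CH2:9])=[CH2:4]>>FC(F)(F)[C:7](=[CH2:1])[CH2:4][CH2:9][CH:8]=[CH2:5]` one carbon-carbon bond has to be made, C9-C4, and one has to be broken, C5-C1. The step drawn here, read from left to right, is a Cope rearrangement.

The reactant `C=CCCC(=C)C(F)(F)F` is an open-chain diene: a chain of six carbons with a trifluoromethyl group on it. Written without labels, the product `C=CCCC(=C)C(F)(F)F` is the same string, and only the labels tell the two ends of the step apart.

Read along the chain of the reactant, the atoms run C4, C7, C1, C5, C8, C9. C4 is a methylene end, double-bonded to C7. C7 carries the trifluoromethyl group and is joined by a single bond to C1. C1 and C5 are the two methylene carbons in the middle of the chain, linked by the bond that is to go. C5 is attached to C8, a carbon with one hydrogen, and C8 is double-bonded to the methylene end C9.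

The new bond C9-C4 joins the two methylene ends of the reactant, and the C5-C1 link between the two middle carbons is lost. The other bonds that change lie between these two. C8-C5 rises to a double bond and C1-C7 rises to a double bond, while C9-C8 drops to a single bond and C7-C4 drops to a single bond. In the product the chain runs C1, C7, C4, C9, C8, C5: C1 is now the methylene end on C7, C5 is the methylene end on C8, and C4 and C9 are the two methylene carbons in the middle.

The trifluoromethyl group stays on C7 in both structures. C7 is the middle atom of the three-carbon unit C4, C7, C1, and each of its two neighbours in that unit is an end of a bond that forms or breaks: C4 of C9-C4, C1 of C5-C1. C8 holds the corresponding place in the unit C9, C8, C5, and bears a hydrogen where C7 bears the trifluoromethyl group. The four atoms C9, C4, C5 and C1 carry nothing but hydrogens beyond their chain neighbours. At the saddle point the six reacting atoms form a ring of six atoms, in a chair shape.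

Counted from the minimum at the reactant end of the path, the energies are electronic, at B3LYP-D3(BJ)/def2-SVP in the gas phase; how far a bond has come is measured by the share made of its change in Wiberg bond order from end to end of the path. The barrier comes to 29.8 kcal/mol, the reaction energy to 0.0 kcal/mol. The saddle point has C9-C4 at 1.91 Å (bond order 0.58) and C5-C1 at 1.91 Å (bond order 0.58).

The 509 steps of its class, computed alike, have a median of 49% for how far the two forming and breaking bonds have come at the saddle point, and eight of ten lie between 47% and 53%; here it is 50% on the mean: this step lies inside that span. Halved at the median of their reaction energies, -2.0 kcal/mol, these steps show a median of 48% at the saddle points of the half with the lower reaction energies and of 50% in the other half: in this class the bonds have come less far at the saddle points of the steps with the lower reaction energies; this step is of the half with the higher reaction energies. Beside two other classes computed alike, from the most downhill on, each with its median reaction energy and the median of how far the bonds have come at its saddle points: 57 steps of the kind a 1,3-dipolar cycloaddition of an azomethine imine to an alkyne: -58.7 kcal/mol, 24%; 90 steps of the kind a [3,3]-sigmatropic rearrangement of an allylic imidate to an amide (the Overman type): -19.1 kcal/mol, 45%; this step's own class, 509 steps: -2.0 kcal/mol, 49%. A next step of this step's class has 4 points to allow for around the class's median: eight of ten or more of its steps keep within that; less far the lower that next step's reaction energy.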